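`C#[C:1][C:9](N)=O` and `C/[CH:4]=[CH:10]/C` are the two molecules that go into the first reaction, and `C[N:5]1N[C:6](=O)[C@H:11](C)[C@@H:7]1O` is the one molecule that goes into the second reaction.

The molecule with the triple bond is a primary amide built on a terminal alkyne. One end of the triple bond carries a hydrogen. Its inner carbon, C1, is tied by a single bond to C9, and C9 is the carbonyl carbon: it holds an oxygen by a double bond and an amino group by a single bond. Neither the oxygen nor the amino group carries a label.

Its partner is a four-carbon alkene. The double bond lies between C4 and C10, each of these carbons carries one hydrogen and one methyl group, and the two methyl groups are drawn trans. The molecule has no other functional group.

The molecule of the second reaction is a five-membered ring with two nitrogens next to each other. Going round the ring, N5 carries a methyl group, the neighbouring nitrogen carries a hydrogen, C6 is a carbonyl carbon, C11 carries a methyl group and a hydrogen, and C7 carries a hydroxyl group and a hydrogen and is bonded back to N5. The carbonyl group on C6 and the nitrogen beside it make up an amide unit inside the ring. C11 and C7 are stereocentres, and the drawing fixes both.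

On the product side the first reaction ends in one molecule, `C#[C:1][CH:4](C)[CH:10](C)[C:9](N)=O`. The labels show what has happened. C9-C1 breaks, C4-C1 forms, C10-C9 forms, and C4-C10 drops to a single bond. The alkene has slipped in between C1 and C9. The result is an open chain with a backbone of five carbons, running from the alkyne end through C1, C4 and C10 to C9, with a methyl branch on C4 and another on C10. The triple bond and the amide group are both still there, and every atom of the two starting molecules sits in this one product. The carbon-carbon double bond of the alkene is gone. C1, C4, C10 and C9 are the reacting atoms, and at the transition state they form a ring of four atoms.

The second reaction ends in two molecules, `C/[CH:11]=[CH:7]\O` and `C[N:5]1N[C:6]1=O`. Here C11-C6 breaks, C7-N5 breaks, N5-C6 forms, and C7-C11 rises to a double bond. The five-membered ring is gone. The atoms C7 and C11 leave as an open-chain enol: C11 keeps its methyl group, C7 keeps its hydroxyl group, and these two groups are drawn cis across the new double bond. Neither carbon is a stereocentre any longer. N5, the neighbouring nitrogen and C6 remain as a three-membered ring, with the methyl group on N5, a hydrogen on the neighbouring nitrogen and the carbonyl group on C6. N5, C6, C11 and C7 are the reacting atoms, and at the transition state they too form a ring of four atoms.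

Read side by side, the two drawings share a frame. Each has a carbonyl carbon among its reacting atoms, and in each a carbon-carbon bond between two reacting atoms is double on one side of the arrow and single on the other. The counts run the other way round: two bonds form and one breaks in the first reaction, one bond forms and two break in the second reaction. A carbon-carbon double bond is lost in the first reaction, and one appears in the second reaction. All reacting atoms of the first reaction are carbons, while one reacting atom of the second reaction is a nitrogen. The first reaction builds a chain and leaves no ring at all; the second reaction opens a ring and leaves a three-membered one. They differ in much else besides.

For what comes next, the first reaction starts from two molecules, the second reaction from one; in neither is a hydrogen among the atoms whose bonds form or break.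

The first reaction's barriers are counted from the separated molecules, the second's from the minimum at the reactant end of the path; all stand at ωB97M-V/def2-TZVP on geometries from B3LYP-D3(BJ)/def2-SVP in the gas phase. A frequency calculation at B3LYP-D3(BJ)/def2-SVP gives the zero-point and thermal terms; the temperature is 298.15 K.

The first reaction's barrier in kcal/mol: electronic energy 78.6; with zero-point energy 78.6; enthalpy 78.0; free energy (harmonic, 1 atm) 90.8; free energy (low modes after Grimme, 1 M) 89.3.

For the second reaction, in kcal/mol: 92.3 in electronic energy, 89.0 with zero-point energy, 89.4 as an enthalpy, 88.6 as a free energy (harmonic, 1 atm), 88.6 as a free energy (low modes after Grimme, 1 M).

Moving the standard state from 1 atm to 1 M lowers the free-energy barrier by 1.9 kcal/mol at 298.15 K (RT ln 24.46) where two molecules become one saddle point, as in the first reaction, and leaves it as it is where one species goes in, as in the second reaction. The low modes' treatment after Grimme moves the first reaction's barrier by about +0.4 and the second's by about +0.1 kcal/mol in the last step, apart from the standard state.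

Take the intact ring of the second reaction and the separate alkene and amide of the first reaction: adding zero-point energy moves the second reaction's barrier by -3.3 and the first reaction's by 0.0 kcal/mol: the second reaction's step is the lower by 3.3 kcal/mol.

Back at the two starting drawings, the second reaction's barrier is the higher by 13.7 kcal/mol in electronic energy; in free energy (low modes after Grimme, 1 M) no more than 1.0 kcal/mol lies between the two.

Both reactions pass through a transition state with a ring of four atoms, the alkene and amide in the first reaction and the opening hydroxyl-bearing ring in the second reaction. Zero-point energy changes the first reaction's barrier less the second's by +3.3, the step to enthalpy by -1.0, the step to free energy by +13.6 and the last step by -1.5 kcal/mol: +14.4 kcal/mol in all, from -13.7 kcal/mol in electronic energy to +0.7 kcal/mol in free energy (low modes after Grimme, 1 M); a plus raises the first reaction's barrier against the second's. No other step moves the gap as far as the step to free energy does; the parts of the step to free energy and of the last step have opposite signs.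

Two molecules meet in the first reaction and one molecule comes apart in the second reaction: from enthalpy to free energy (harmonic, 1 atm) the first reaction's barrier shifts by +12.8 and the second reaction's by -0.8 kcal/mol; 13.6 kcal/mol lies between the two steps, and the higher one is the first reaction's.

Here the alkene and the amide, two molecules on the left of the arrow, are one structure at the saddle point. Of the first reaction's step of +12.8 kcal/mol from enthalpy to free energy (harmonic, 1 atm), translation gives +10.8, rotation +5.7, the vibrations -3.7 kcal/mol.

In the second reaction, the one molecule on the left of the arrow, the hydroxyl-bearing ring, is still one structure at its saddle point. The second reaction: translation 0.0, rotation 0.0, vibrations -0.8 kcal/mol: together the step of -0.8 kcal/mol from enthalpy to free energy (harmonic, 1 atm).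

Setting the alkene and amide beside the ring, of the two steps from enthalpy to free energy, the motion of whole molecules (translation and rotation) gives +16.5 in the first reaction and 0.0 kcal/mol in the second reaction: in the first reaction the vibrations give back a part of what the lost motion costs.

For our pair of reactions, the step from enthalpy to free energy is the higher for the reaction from two molecules, as in 100 of 100 pairs of this kind. Two molecules that move and turn freely become one structure at the saddle point; motions of whole molecules become vibrations, entropy is lost, and at 298.15 K that loss raises the free-energy barrier.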